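Cyclopropyl member: `C1CC1[C:4]([O:7][CH2:6][CH:5]=[CH2:8])=[S:1]>>C1CC1[C:4](=[O:7])[S:1][CH2:8][CH:5]=[CH2:6]`. Isopropyl member: `CC(C)[C:4]([O:7][CH2:6][CH:5]=[CH2:8])=[S:1]>>CC(C)[C:4](=[O:7])[S:1][CH2:8][CH:5]=[CH2:6]`.

The pair shown is made of two reactions of a single class: each time, from left to right as drawn, a [3,3] rearrangement of an O-allylic thiono compound to the S-allylic thiolo compound, drawn as one step.

Both reactions involve the same reacting atoms, S1, C4, O7, C6, C5 and C8, and the same changes among them. The left-hand side of each reaction is an O-allylic thiono compound, whose allyl group is attached to O7 through C6. The right-hand side is an S-allylic thiolo compound, whose allyl group is attached to S1 through C8. The right-hand side has the new bond S1-C8, which forms, and O7-C6 is lost. C4-O7 rises to a double bond and S1-C4 drops to a single bond. In the allyl unit, C6-C5 rises to a double bond and C5-C8 drops to a single bond. The one group changed is the substituent on C4: cyclopropyl in the cyclopropyl member, isopropyl in the isopropyl member. On each side it is attached directly to C4, itself an atom whose bonds change.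

Both reaction energies are defined alike: the difference between the reactant and the product, each at its lowest located minimum, with the left-hand side subtracted; the level B3LYP-D3(BJ)/def2-SVP and the gas phase are common to the four reaction energies; lower means further towards the negative; at 1.0 kcal/mol or less apart, two reaction energies are too close to call; the structures of reactants and products were optimised once, at B3LYP-D3(BJ)/def2-SVP, and their harmonic frequencies come from that level too; in the free energies the temperature is 298.15 K and each molecule is an ideal gas at 1 atm.

Taken in electronic energy, the reaction energy is -11.7 kcal/mol in the cyclopropyl member's case and -12.3 kcal/mol in the isopropyl member's; the two differ by 0.6 kcal/mol: too close to call.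

The cyclopropyl member has a reaction energy of -12.9 kcal/mol in free energy, the isopropyl member one of -14.3 kcal/mol; the difference comes to 1.4 kcal/mol, and the lower value belongs to the isopropyl member.

On paper, the isopropyl member's reaction forwards and the cyclopropyl member's backwards add up to an exchange, whose energy is the isopropyl member's reaction energy less the cyclopropyl member's.

From electronic energy to free energy, -1.2 kcal/mol is the shift of the cyclopropyl member's reaction energy and -2.0 kcal/mol that of the isopropyl member's; with its sign, the difference is -0.6 kcal/mol before and -1.4 kcal/mol after the change, 0.8 kcal/mol apart.

For 143 counted pairs from 121 reactions of the class, one reaction energy shifts by 0.8 kcal/mol and a pair's difference by 0.5 kcal/mol (median sizes); in eight pairs out of ten the difference changes by 1.2 kcal/mol at most; a lower member is named in electronic energy in 64 pairs; in free energy that member stays lower in 47, gives way in 1, and the call is too close in 16; the pairs counted for the class include this pair.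

For one more pair from the class, carry the difference in electronic energy over unchanged; eight times out of ten the difference in free energy lies within 1.2 kcal/mol of that; in 47 of the 64 ranked pairs the lower member stays the same; one reaction energy alone shifts by 0.8 kcal/mol in the median, more than the 0.5 kcal/mol of a difference but short of double; the counts compare one setting with the other and give no verdict on the harmonic treatment.

Carried over unchanged, this pair's difference would be off by 0.8 kcal/mol, within the 1.2 kcal/mol allowed; and a ranking is possible in free energy (the isopropyl member lower) but not in electronic energy.

How often such an estimate holds was counted on some computed cases of the class; for further cases it may hold less often.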